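The question: for the step `FC(F)[C:2]1=[CH:5]CCC1.C[C:10](=[O:7])[O:4][OH:8]>>FC(F)[C@@:2]12CCC[C@@H:5]1[O:8]2.C[C:10]([OH:7])=[O:4]`, which bonds change along the path, in what order, and how high is the barrier?

Begin at the reactant end, where every bond stands as drawn. One partner, `FC(F)[C:2]1=[CH:5]CCC1`, is a five-membered ring with a double bond between C2 and C5. C2 carries the difluoromethyl group and C5 carries one hydrogen. The other partner, `C[C:10](=[O:7])[O:4][OH:8]`, has a methyl group on C10. C10 holds O7 by a double bond and O4 by a single bond, and O4 is joined to O8, which bears H8.

The step drawn here, read from left to right, is an epoxidation of an alkene by a peracid (the Prilezhaev reaction).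

Reading the two sides of the arrow, O8 leaves O4 and H8 and ends up bonded to both C2 and C5. Three bonds form: C2-O8, C5-O8 and H8-O7. Two break: O8-H8 and O8-O4. C2-C5 drops to a single bond, C10-O7 drops to a single bond, and O4-C10 rises to a double bond. The products are `FC(F)[C@@:2]12CCC[C@@H:5]1[O:8]2`, with a three-membered ring fused to the five-membered ring, and `C[C:10](=[O:4])[OH:7]`. In the second of these the former H8 is bonded to O7.

For what comes next, here the level is B3LYP-D3(BJ)/def2-SVP in the gas phase, energies are told in electronic energy and a barrier is measured from the complex of the two partners, save where something else is named. Bond orders are Wiberg bond orders in the IAO basis.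

Take O8 with its contacts to C2, C5 and O4, and H8 with its contacts to O8 and O7. 25% of the way along the stretch of the path in which the bonds change, the electronic energy at B3LYP-D3(BJ)/def2-SVP in the gas phase lies 15.2 kcal/mol above the complex of the two partners; C2-O8 measures 2.15 Å (bond order 0.17), C5-O8 measures 2.32 Å (0.14), H8-O7 measures 1.64 Å (0.14), O8-H8 measures 1.01 Å (0.72), O8-O4 measures 1.69 Å (0.70).

Where does the transition state lie? The transition state is reached at 42% of the stretch of the path in which the bonds change.

How high does it stand? The climb comes out as a barrier of 17.6 kcal/mol above the complex of the two partners, in electronic energy at B3LYP-D3(BJ)/def2-SVP in the gas phase, and beside it stands a barrier of 27.3 kcal/mol above the complex of the two partners, in electronic energy at ωB97M-V/def2-TZVP//B3LYP-D3(BJ)/def2-SVP in the gas phase.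

How far have the forming and breaking bonds come at that point? At the transition state the several forming and breaking bonds stand, on average, at 29% of their change in bond order; under 40% counts as early and over 60% as late, so it is early; the per cent of the stretch measures something else, the place on the way.

The path has a single stage.

Do the bonds change together or one after the other? Along the path O8-H8 lags behind O8-O4, and along the path H8-O7 lags behind C2-O8.

And the two bonds at H8? Along the path H8-O7 and O8-H8 change together.

How do O8-O4 and C5-O8 compare along the path? Along the path O8-O4 changes before C5-O8.

At what place on the path do O8-O4, C2-O8 and C5-O8 reach the midpoint of their change? O8-O4 is half changed at 43% of the stretch of the path in which the bonds change, C2-O8 is half changed at 53% of that stretch, and C5-O8 is half changed at 63% of that stretch.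

Now return to O8 and H8 and the same five contacts. 97% of the way along the stretch of the path in which the bonds change, the electronic energy at B3LYP-D3(BJ)/def2-SVP in the gas phase lies 27.8 kcal/mol below the complex of the two partners; C2-O8 measures 1.51 Å (bond order 0.86), C5-O8 measures 1.73 Å (0.78), H8-O7 measures 1.00 Å (0.70), O8-H8 measures 1.61 Å (0.15), O8-O4 measures 2.29 Å (0.03).

At 97% of that stretch the path is not yet at its end: the energy there lies 30.7 kcal/mol above the minimum at the product end of the path.

The step has a reaction energy of -58.5 kcal/mol between the minima at the two ends of the path, in electronic energy at B3LYP-D3(BJ)/def2-SVP in the gas phase.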